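Student: How high is the barrier of this rearrangement, and which number should I quote as "the barrier"?

Tutor: Begin with the drawing: `CC(C)Oc1c[cH:11][cH:4][cH:3][c:5]1[O:7][CH2:1][CH:10]=[CH2:9]>>CC(C)OC1=C[CH:11]=[CH:4][C@@H:3]([CH2:9][CH:10]=[CH2:1])[C:5]1=[O:7]`. The allyl group hangs by its methylene end C1 from O7, and O7 sits on the ring carbon C5. One neighbour of C5 in the ring carries the isopropoxy group. The other neighbour is C3, which bears a hydrogen, and C9 is the far alkene end of the allyl group.

The step drawn here, read from left to right, is a Claisen-type [3,3]-sigmatropic rearrangement of an allyl vinyl or allyl aryl ether, sulfide or amine.

Reading across the arrow, C3-C9 forms and O7-C1 breaks. C5-O7 rises to a double bond, C1-C10 gains double-bond character, and C10-C9 drops to a single bond. At the saddle point O7, C1, C10, C9, C3 and C5 form a ring, and its shape is a boat.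

The forecaster reasoned that this step would be demanding, since the aromatic sextet would be dismantled while the new carbon-carbon bond was only partly made. It expected a boat to lie above a chair, with the allyl ends eclipsed against the ring atoms. For the product, the forecaster reasoned that the loss of the aromatic ring would be nearly cancelled by the strong carbonyl and by a carbon-carbon bond in place of a carbon-oxygen bond, which it mistakenly took to be weaker, though the two kinds of single bond are on average about equally strong. It expected the product to sit close to the reactant, marginally below it.

Now to the calculation. The level is ωB97M-V/def2-TZVP//B3LYP-D3(BJ)/def2-SVP in the gas phase and the energies are given in electronic energy, unless something else is named; a barrier is counted from the reactant at its lowest located minimum. For this saddle point the calculation finds a barrier in electronic energy above the reactant at its lowest located minimum at ωB97M-V/def2-TZVP//B3LYP-D3(BJ)/def2-SVP in the gas phase that comes to 43.7 kcal/mol. The blind forecast of 37.0 kcal/mol for the barrier in electronic energy above the reactant at its lowest located minimum at ωB97M-V/def2-TZVP//B3LYP-D3(BJ)/def2-SVP in the gas phase came out 6.7 kcal/mol too low.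

That is the first of several correct numbers for one saddle point. Next comes a barrier in electronic energy with zero-point energy above the reactant at its lowest located minimum at ωB97M-V/def2-TZVP//B3LYP-D3(BJ)/def2-SVP in the gas phase that comes to 41.9 kcal/mol. One rung on stands a barrier in enthalpy above the reactant at its lowest located minimum at ωB97M-V/def2-TZVP//B3LYP-D3(BJ)/def2-SVP in the gas phase that comes to 41.6 kcal/mol.

The free energy of activation is the Gibbs free energy of the saddle point minus that of the reactant, the quantity that enters a rate expression. Its plainest form here is a barrier in free energy (harmonic, 1 atm) above the reactant at its lowest located minimum at ωB97M-V/def2-TZVP//B3LYP-D3(BJ)/def2-SVP in the gas phase that comes to 42.9 kcal/mol. A different treatment of the soft vibrations gives a barrier in free energy (low modes after Grimme, 1 atm) above the reactant at its lowest located minimum at ωB97M-V/def2-TZVP//B3LYP-D3(BJ)/def2-SVP in the gas phase that comes to 42.6 kcal/mol. Changing the standard state then gives a barrier in free energy (low modes after Grimme, 1 M) above the reactant at its lowest located minimum at ωB97M-V/def2-TZVP//B3LYP-D3(BJ)/def2-SVP in the gas phase that comes to 42.6 kcal/mol. Its harmonic partner is a barrier in free energy (harmonic, 1 M) above the reactant at its lowest located minimum at ωB97M-V/def2-TZVP//B3LYP-D3(BJ)/def2-SVP in the gas phase that comes to 42.9 kcal/mol.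

So far every count has started from the same zero. The path itself begins at a minimum of its own. Counted from it, the step shows a barrier in electronic energy above the minimum at the reactant end of the path at ωB97M-V/def2-TZVP//B3LYP-D3(BJ)/def2-SVP in the gas phase that comes to 42.6 kcal/mol.

Last, where does the step lead? The step has a reaction energy in electronic energy between the minima at the two ends of the path at ωB97M-V/def2-TZVP//B3LYP-D3(BJ)/def2-SVP in the gas phase that comes to 9.0 kcal/mol. The geometry method gives a reaction energy in electronic energy between the minima at the two ends of the path at B3LYP-D3(BJ)/def2-SVP in the gas phase that comes to 9.5 kcal/mol. The two sides show a reaction energy in electronic energy between the separate, relaxed molecules of the two sides at ωB97M-V/def2-TZVP//B3LYP-D3(BJ)/def2-SVP in the gas phase that comes to 7.3 kcal/mol. The blind forecast of -2.0 kcal/mol for the reaction energy in electronic energy between the separate, relaxed molecules of the two sides at ωB97M-V/def2-TZVP//B3LYP-D3(BJ)/def2-SVP in the gas phase came out 9.3 kcal/mol too low.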